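What could the forecaster see? It had the drawn structures and the bonds that change. It had no number from the calculation. The step as drawn is `C(/C#N)(=C1/N(C(CS1)=O)c1ccn[c:1]([Cl:9])c1)C(=O)OC.c1ccc[c:6]([O-:2])c1>>c1cn[c:1]([O:2][c:6]2ccccc2)cc1N1/C(SCC1=O)=C(/C(=O)OC)C#N.[Cl-:9]`. As drawn, the step is an attack of an anionic nucleophile at an aromatic carbon that carries a halogen.

What can be read off those structures? C1 carries Cl9 and has the ring nitrogen as a neighbour. O2 is the charged oxygen of the phenoxide, and it is bonded to C6. In the product O2 is bonded to both C1 and C6, and Cl9 stands alone as chloride. So C1-O2 forms and C1-Cl9 breaks. The drawing leaves two things open: how high the barrier is, and how long these two bonds are at the transition state.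

On the barrier, the forecaster reasoned that the ring nitrogen would activate C1 well. It expected the ring substituent carrying the cyano and ester groups to help modestly by induction. The forecaster judged phenoxide a fairly weak nucleophile that would have to give up its internal charge stabilisation. It also assumed that ion-dipole contacts would stabilise the two partners in the gas phase. Those contacts should be partly lost at the transition state. Both effects should raise the barrier, though the forecaster reasoned that the gas phase would keep the anion reactive.

On the lengths, the forecaster expected the bond to oxygen to be substantially formed but longer than a normal aryl ether bond. It expected the bond to chlorine to be stretched, since it reasoned that the ring would absorb much of the charge before chloride left.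

What stands behind the numbers that can test this? The source of energies and structures is OrbMol v2, which is a neural network potential. Energies are gas-phase electronic energy, measured from the complex of both partners.

How high does the barrier lie? The calculation shows a 30.1 kcal/mol barrier. The blind guess of 17.0 kcal/mol for the barrier was 13.1 kcal/mol too low. The start is one located arrangement of the partners, in one conformer, which need not be the lowest.

And what is the energy of the whole step? Here the answer is a reaction energy of -21.3 kcal/mol between the two end minima, with the products together as one complex.

Next, what has to be known about the bonds at the saddle point? GFN2-xTB gave charges and Wiberg bond orders. The transition state has C1-O2 with a bond order of 0.49 at the transition state, C1-Cl9 with a bond order of 0.88 and C6-O2 with a bond order of 1.22.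

Has charge moved between the partners? The substrate has taken up electron density at the transition state, and the phenoxide has given up electron density at the transition state.

How long is the new bond at the transition state? The computed structure has C1-O2 at 1.80 Å at the saddle point. The guess of 1.80 Å for C1-O2 was right to the printed digit. The product, for its part, shows C1-O2 of length 1.36 Å at the product end of the path.

That leaves the bond to chlorine. The computed structures show a C1-Cl9 distance of 1.74 Å in the path's first minimum and C1-Cl9 at 1.81 Å in the transition state. The forecast of 2.15 Å for C1-Cl9 ended up 0.34 Å too long. The potential stands in for ωB97M-V with def2-TZVPD. A fit to DFT on steps of this kind lowered the energy of the saddle point by three tenths of a kcal/mol.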